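Three groups sit on the three-membered carbon ring of `[CH2:5]=[CH:4][CH:8]1[CH:3]([NH2:6])C1O`, one to each ring carbon: a vinyl group on C8, an amino group on C3 and a hydroxyl group on the third carbon. As drawn, the step reads `OC1[CH:8]([CH:4]=[CH2:5])[CH:3]1[NH2:6]>>[H]/[N:6]=[CH:3]/C(O)/[CH:8]=[CH:4]\[CH3:5]`. A carbon-hydrogen bond forms, a carbon-carbon bond breaks, a hydrogen-nitrogen bond breaks, a carbon-carbon single bond becomes a double bond, a carbon-nitrogen single bond becomes a double bond and a carbon-carbon double bond becomes a single bond: this step and the other members of its class, steps that start from one molecule, taken from two public data sets and computed anew, share this pattern of bonds. The class takes in which changing bonds share an atom and leaves out all else in a structure; in size the members go up to 10 non-hydrogen atoms.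

The reactant is a cyclopropane in which C3 and C8 are ring neighbours, each carrying one hydrogen besides its group, and the hydroxyl-bearing carbon is bonded to both of them. The ring bond that breaks is C3-C8, the bond between the amino-bearing and the vinyl-bearing carbon. The nitrogen N6 carries two hydrogens, and one of them, H6, changes partner: the N6-H6 bond breaks and the C5-H6 bond forms. C5 is the methylene end of the vinyl group, and C4 is the vinyl carbon bonded to C8. C3-N6 rises to a double bond, C8-C4 rises to a double bond, and C5-C4 drops to a single bond. At the saddle point the reacting atoms form a ring of six atoms: C3, C8, C4, C5, H6 and N6. The product `[H]/[N:6]=[CH:3]/C(O)/[CH:8]=[CH:4]\[CH3:5]` is an open chain with the hydroxyl-bearing carbon at its middle: on one side stands an imine, with C3 bearing one hydrogen and N6 its remaining hydrogen; on the other side stands an alkene ending in a methyl group at C5.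

One level throughout, B3LYP-D3(BJ)/def2-SVP, geometries and harmonic frequencies included; 298.15 K, an ideal gas at 1 atm; in this class one molecule passes through the saddle point; each barrier is taken from the minimum at the reactant end of the path. The Gibbs free energy of activation is the electronic barrier plus the changes in zero-point energy and thermal enthalpy, plus the entropy term, which is minus the temperature times the change in entropy. In electronic energy the barrier is 20.9 kcal/mol, in free energy 18.9 kcal/mol: this step's correction comes to -2.0 kcal/mol. Counted over 44 of the class's steps, the correction has a median of -4.2 kcal/mol; the middle four fifths reach from -5.0 kcal/mol to -2.7 kcal/mol; the step told here lies over that range. For a further step of the class: its electronic barrier less 4.2 kcal/mol, margin 1.5 kcal/mol: enough in at least four of five counted steps. Here: 20.9 kcal/mol less 4.2 kcal/mol leaves 16.7 kcal/mol, against 18.9 kcal/mol computed: 2.2 kcal/mol apart, outside the margin.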